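`C[N-:4][N+:1]#[C:6]C(F)(F)F.CO[C:8]#[CH:2]>>CO[c:8]1[n:4](C)[n:1][c:6](C(F)(F)F)[cH:2]1`

`C[N-:4][N+:1]#[C:6]c1ccc(F)cc1.CO[C:8]#[CH:2]>>CO[c:8]1[n:4](C)[n:1][c:6](-c2ccc(F)cc2)[cH:2]1`

The two reactions shown share their class: either one, taken from left to right as drawn, is a 1,3-dipolar cycloaddition of a nitrile imine to an alkyne.

The single change between the two reactions is one group: a trifluoromethyl group in the trifluoromethyl member, a 4-fluorophenyl group in the 4-fluorophenyl member. On the left-hand side of each reaction stand two molecules. One is the nitrile imine, in which C6 is triply bonded to N1, N1 bears a positive formal charge, and N4 bears a negative formal charge and a methyl group. The other is an alkyne whose triple bond joins C8, which bears a methoxy group, to C2, which bears a hydrogen. On the right-hand side of each reaction stands one molecule, with a five-membered ring of C8, N4, N1, C6 and C2. This side has two bonds that the left-hand side has not: C6-C2 and N4-C8. As drawn, no pair of bonded atoms comes apart, but C6-N1 and C2-C8 are no longer triple bonds, and the formal charges on N1 and N4 are gone. The changed group is bonded directly to C6, so on each side it sits on an atom whose bonds change: on the left at the end of the nitrile imine, on the right on the ring atom between N1 and C2. Its fluorine atoms stand further off, three on the carbon bonded to C6 in the trifluoromethyl member, one at the para position of the phenyl ring in the 4-fluorophenyl member.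

A reaction energy is, for both members, the difference between the separate, relaxed molecules of the two sides, left-hand side subtracted from right-hand side; the four numbers rest on the structures optimised at B3LYP-D3(BJ)/def2-SVP; a difference of 1.0 kcal/mol or less is too close to call; above that, the lower reaction energy is the more negative or less positive one; the four reaction energies are electronic energies, computed for the gas phase. For the reaction energy at B3LYP/def2-SVP the calculation returns -119.2 kcal/mol for the trifluoromethyl member and -114.1 kcal/mol for the 4-fluorophenyl member; the trifluoromethyl member's reaction energy is the lower of the two, by 5.1 kcal/mol. The trifluoromethyl member's reaction energy at B3LYP-D3(BJ)/def2-SVP amounts to -125.1 kcal/mol, the 4-fluorophenyl member's to -120.8 kcal/mol, so that the trifluoromethyl member lies 4.3 kcal/mol lower. On paper, the 4-fluorophenyl member's reaction forwards and the trifluoromethyl member's backwards add up to an exchange, whose energy is the 4-fluorophenyl member's reaction energy less the trifluoromethyl member's. On going from B3LYP/def2-SVP to B3LYP-D3(BJ)/def2-SVP the reaction energy of the trifluoromethyl member shifts by -5.9 kcal/mol, the one of the 4-fluorophenyl member by -6.7 kcal/mol; the difference reads +5.1 kcal/mol at B3LYP/def2-SVP and +4.3 kcal/mol at B3LYP-D3(BJ)/def2-SVP and so changes by 0.8 kcal/mol. From 136 reactions of this class 114 pairs were formed and counted: the median shift of a reaction energy is 7.9 kcal/mol in size, the median change of a difference 0.5 kcal/mol; eight in ten differences change by 1.4 kcal/mol or less; a lower member can be named at B3LYP/def2-SVP in 94 pairs: at B3LYP-D3(BJ)/def2-SVP the same member is lower in 85, the other in none, and the call is too close in 9; that count includes this pair. Given a further pair from this class, the difference at B3LYP-D3(BJ)/def2-SVP can be put equal to the one at B3LYP/def2-SVP, a rule that is off by 1.4 kcal/mol or less eight times out of ten; the ranking is kept in 85 of 94 ranked pairs; one reaction energy alone shifts by 7.9 kcal/mol in the median, at least double the 0.5 kcal/mol of a difference; what is measured is the change of level, not the error of either level. The rule, applied to this pair, misses by 0.8 kcal/mol, within the 1.4 kcal/mol allowed; at B3LYP/def2-SVP as at B3LYP-D3(BJ)/def2-SVP, the lower reaction energy belongs to the trifluoromethyl member.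

How often such an estimate holds was counted on some computed cases of the class; for further cases it may hold less often.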